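Notes to self on one step. Start at the reactant end of the path, with the two partners as drawn: `C[N-:1][N+:3]#[C:9]C1CCC1.COC(=O)[C:4]#[N:6]>>COC(=O)[c:4]1[n:1](C)[n:3][c:9](C2CCC2)[n:6]1`

One partner is `C[N-:1][N+:3]#[C:9]C1CCC1`, a chain of three atoms, C9, N3 and N1. N1 carries the methyl group and the formal negative charge. N3 carries the formal positive charge and has no substituent. C9 is triple-bonded to N3 and carries the cyclobutyl ring. The other partner is `COC(=O)[C:4]#[N:6]`, where C4 is triple-bonded to N6 and carries the methyl ester group.

The step drawn here, read from left to right, is a 1,3-dipolar cycloaddition of a nitrile imine to a cyano group.

Now the right-hand side. The product `COC(=O)[c:4]1[n:6][c:9](C2CCC2)[n:3][n:1]1C` holds a ring of five atoms, three nitrogens and two carbons. Going round that ring, the atoms are C4, N1, N3, C9 and N6. Two bonds form: C9-N6 and N1-C4. C9 ends up bonded to N3, N6 and the cyclobutyl ring. C4 ends up bonded to N1, N6 and the ester group. N1 keeps its methyl group. C9-N3 and N6-C4, both drawn triple on the left, stand as ring bonds on the right.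

Conventions for these notes: unless the sentence names something else, read every energy as electronic energy at B3LYP-D3(BJ)/def2-SVP in the gas phase and every barrier as measured from the complex of the two partners. Also, bond orders are Wiberg bond orders in the IAO basis and charges are IAO charges.

On to the path. Look at C9 with N6, and at N1 with C4. Once 26% of the stretch of the path in which the bonds change lies behind, the electronic energy at B3LYP-D3(BJ)/def2-SVP in the gas phase has come to 8.8 kcal/mol above the complex of the two partners; C9-N6 measures 2.26 Å (bond order 0.19), N1-C4 measures 2.29 Å (0.19).

Where does the transition state lie? The transition state lies at 31% of the stretch of the path in which the bonds change.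

What do C9-N6 and N1-C4 look like at that point? Once 31% of the stretch of the path in which the bonds change lies behind, the electronic energy at B3LYP-D3(BJ)/def2-SVP in the gas phase has come to 9.0 kcal/mol above the complex of the two partners; C9-N6 measures 2.20 Å (bond order 0.24), N1-C4 measures 2.22 Å (0.23).

How high is the climb to it? The calculation finds a barrier that comes to 9.0 kcal/mol in electronic energy above the complex of the two partners at B3LYP-D3(BJ)/def2-SVP in the gas phase. Beside it stands a barrier that comes to 8.8 kcal/mol in electronic energy above the complex of the two partners at ωB97M-V/def2-TZVP//B3LYP-D3(BJ)/def2-SVP in the gas phase.

How far have the bond changes come at the transition state? Judged by how far the bond changes have come at the transition state, 18% on average (under 40% early, over 60% late), the transition state is early; the per cent of the stretch says where it lies on the way, which is another measure.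

Along the path the bonds change in one stage.

Then back to the same atoms: C9 with N6, N1 with C4. Once 97% of the stretch of the path in which the bonds change lies behind, the electronic energy at B3LYP-D3(BJ)/def2-SVP in the gas phase has come to 60.7 kcal/mol below the complex of the two partners; C9-N6 measures 1.42 Å (bond order 1.21), N1-C4 measures 1.42 Å (1.19).

Careful: the point at 97% of that stretch is not the path's end: its energy stands 20.9 kcal/mol above the minimum at the product end of the path. For the whole step, the computed result is a -81.6 kcal/mol reaction energy in electronic energy between the minima at the two ends of the path at B3LYP-D3(BJ)/def2-SVP in the gas phase.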